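Let us start with what is on the board. In `[H]/N=[CH:6]/[CH3:3]` the carbon C6 carries the hydrogen H6, a doubly bound nitrogen and the methyl carbon C3, and H3 is one of the hydrogens on C3. In `C=C[N:1]=[CH2:9]` the nitrogen N1 carries a vinyl group and stands in a double bond to the methylene end C9. So each molecule brings two neighbouring reacting atoms: C3 and C6 on one side, N1 and C9 on the other.

Now we ask what has to change. C3-H3 breaks and H3-C9 forms. C6-H6 breaks and H6-N1 forms. Two hydrogens pass from one molecule to the other in the same step. C3-C6 rises to a double bond, and C9-N1 drops to a single bond. On the product side we write `[CH2:3]=[C:6]=N` and `C=C[NH:1][CH3:9]`. At the saddle point the reacting atoms C3, C6, H6, N1, C9 and H3 form a ring of six atoms.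

The saddle point and the minima on both sides are optimised at B3LYP-D3(BJ)/def2-SVP, and every other level is a single point on those geometries. How high is this saddle point at each level, and how far apart do those numbers lie? For what comes, energies are given in electronic energy at B3LYP-D3(BJ)/def2-SVP in the gas phase, unless something else is named, and a barrier is counted from the separated molecules.

We take the other two levels one at a time. In the calculation, set against B3LYP-D3(BJ)/def2-SVP, M06-2X/def2-TZVP//B3LYP-D3(BJ)/def2-SVP raises the barrier, counted from the separated molecules, by 10.7 kcal/mol, both in electronic energy in the gas phase. With the second single point in hand, set against B3LYP-D3(BJ)/def2-SVP, ωB97M-V/def2-TZVP//B3LYP-D3(BJ)/def2-SVP raises the barrier, counted from the separated molecules, by 12.6 kcal/mol, both in electronic energy in the gas phase.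

What, then, are the barriers themselves? In the computed energies, keeping the structures of the saddle point and of the minima on both sides as B3LYP-D3(BJ)/def2-SVP gave them, the barrier in electronic energy above the separated molecules in the gas phase is 51.2 kcal/mol at B3LYP-D3(BJ)/def2-SVP, 61.9 kcal/mol at M06-2X/def2-TZVP and 63.8 kcal/mol at ωB97M-V/def2-TZVP.

That leaves the two sides of the step, taken as separate molecules. The calculation assigns the step a 5.4 kcal/mol reaction energy in electronic energy between the separate, relaxed molecules of the two sides at B3LYP-D3(BJ)/def2-SVP in the gas phase. Next comes a 3.9 kcal/mol reaction energy in electronic energy between the separate, relaxed molecules of the two sides at M06-2X/def2-TZVP//B3LYP-D3(BJ)/def2-SVP in the gas phase. And we close the board with a 5.4 kcal/mol reaction energy in electronic energy between the separate, relaxed molecules of the two sides at ωB97M-V/def2-TZVP//B3LYP-D3(BJ)/def2-SVP in the gas phase.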